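The (methoxycarbonyl)methyl member: `COC(=O)C[C-:6]([N+:3]#[C:5]C)[C:9](C)=[O:4]>>COC(=O)C[c:6]1[n:3][c:5](C)[o:4][c:9]1C`. The methyl member: `C[C:5]#[N+:3][C-:6](C)[C:9](C)=[O:4]>>C[c:5]1[n:3][c:6](C)[c:9](C)[o:4]1`.

The two reactions drawn here belong to one class: read from left to right, each is a ring closure of a C-acyl nitrile ylide to an oxazole.

The single change between the two structures stands on C6: the (methoxycarbonyl)methyl member carries there a methylene carbon bearing a methyl ester group, the methyl member a plain methyl group. Everything else is common to the two reactants. In each, C6 bears a formal negative charge and is bonded to N3, which bears a formal positive charge and is joined by a triple bond to C5; C5 carries a methyl group. C6 is also bonded to C9, the carbonyl carbon of an acetyl group whose oxygen is O4. In both reactions C5-O4 forms, and this new bond closes a five-membered ring of C5, N3, C6, C9 and O4. No bond breaks. In the same step C9-O4 drops to a single bond, C6-C9 rises to a double bond, and C5-N3, triple as drawn, is a double bond in the ring. The varied group sits on a ring atom that is no end of the new bond: C6 is next to N3 and C9, and these two are bonded to C5 and O4. The products are neutral oxazoles. The (methoxycarbonyl)methyl member gives an oxazole with methyl groups on C5 and C9 and the methylene carbon with its ester on C6; the methyl member gives one with methyl groups on C5, C6 and C9.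

The zero of both barriers is the reactant at its lowest located minimum; both kinds of energy are computed on one set of geometries, optimised at B3LYP-D3(BJ)/def2-SVP, with the harmonic frequencies from there; the level and the medium stay the same throughout: B3LYP-D3(BJ)/def2-SVP, in the gas phase; a gap is called only where it is larger than 1.0 kcal/mol; 298.15 K and 1 atm, ideal gas, are the conditions of the free energies.

The barriers in electronic energy are 5.0 kcal/mol for the (methoxycarbonyl)methyl member and 2.1 kcal/mol for the methyl member; the gap is 2.9 kcal/mol, and the lower barrier is the methyl member's.

In free energy one finds a barrier of 6.0 kcal/mol for the (methoxycarbonyl)methyl member and of 2.7 kcal/mol for the methyl member: the two lie 3.3 kcal/mol apart, and the methyl member has the lower barrier.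

With the change of the kind of energy the (methoxycarbonyl)methyl member's barrier moves by +1.0 kcal/mol and the methyl member's by +0.6 kcal/mol; the gap, the methyl member's barrier less the (methoxycarbonyl)methyl member's, goes from -2.9 kcal/mol to -3.3 kcal/mol: a move of 0.4 kcal/mol.

Taking the counted pairs of the class together, 39 pairs of 40 reactions, barriers move by 0.8 kcal/mol in the median, gaps by 0.4 kcal/mol, each taken without its sign; in eight of ten pairs the gap moves by 0.9 kcal/mol at most; 22 of the pairs have a gap that is called in electronic energy: in free energy the order is kept in 16 of these, turned round in none and too close to call in 6; this pair is among those counted.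

Where a further pair of the class comes in, the estimate of the gap in free energy is the gap in electronic energy, to within 0.9 kcal/mol in eight cases of ten; a single barrier is another matter: its median move, 0.8 kcal/mol, is at least twice the gap's, 0.4 kcal/mol; none of these numbers says how accurate the harmonic treatment is.

The gap of this pair moves by 0.4 kcal/mol, which lies within the 0.9 kcal/mol that covers eight cases of ten; and the order stands: the lower barrier is the methyl member's in electronic energy and in free energy.

How often such an estimate holds was counted on some computed cases of the class; for further cases it may hold less often.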